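`C/[N:7]=[N+:3](\C)[N-:6]C(=O)CC#N.C[C:9]#[CH:1]`

The bonds to be made are N7-C9 and N6-C1, each joining one molecule to the other, in the reaction as drawn: `C/[N:7]=[N+:3](\C)[N-:6]C(=O)CC#N.C[C:9]#[CH:1]>>C[N:7]1[N:3](C)[N:6](C(=O)CC#N)[CH:1]=[C:9]1C`.

The step drawn here, read from left to right, is a 1,3-dipolar cycloaddition of an azimine to an alkyne.

What else has to change? N7-N3, a double bond in the reactant, drops to a single bond. C9-C1, a triple bond in the reactant, drops to a double bond. N3 and N6 are joined by a single bond on both sides of the arrow. No bond between two atoms of the reactants is lost outright.

Which atoms of the azimine carry its charges and groups? Its backbone is the chain of N7, N3 and N6, as in `C/[N:7]=[N+:3](\C)[N-:6]C(=O)CC#N`. N7 bears a methyl group. N3 bears the second methyl group and the formal positive charge. N6 bears the formal negative charge and an acyl group: a carbonyl carbon attached to a methylene group, which in turn carries the cyano group.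

And the alkyne? It is propyne, `C[C:9]#[CH:1]`. C9 bears the methyl group, and C1 bears the one hydrogen.

Which end meets which? C9, with its methyl group, meets N7, the methyl-bearing nitrogen at one end of the chain. C1, with its hydrogen, meets N6, the acyl-bearing nitrogen at the other end. At the saddle point the reacting atoms form a ring of five atoms.

What is new in the product, `C[C:9]1=[CH:1][N:6](C(=O)CC#N)[N:3](C)[N:7]1C`? A five-membered ring closes through N7-C9 and N6-C1. It holds the three nitrogens in a row and the two alkyne carbons, now joined by a double bond, and the formal charges of the azimine are gone.

Gas phase, electronic energies, barriers from the separated molecules; the geometries come from B3LYP-D3(BJ)/def2-SVP. At M06-2X/def2-TZVP this step's barrier is 14.3 kcal/mol, at ωB97M-V/def2-TZVP 13.5 kcal/mol: a move by -0.8 kcal/mol. The 255 steps of its class computed alike show -0.9 kcal/mol in the median for that change, eight of ten between -1.7 kcal/mol and -0.2 kcal/mol: this step lies inside that span. For a next step of this class computed alike: add the class's median to the barrier at M06-2X/def2-TZVP and allow for 0.8 kcal/mol: so near the sum came to the barrier at ωB97M-V/def2-TZVP in eight of ten or more of these steps. This step's own sum, 13.4 kcal/mol, misses its barrier at ωB97M-V/def2-TZVP by 0.1 kcal/mol: within the allowance.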